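`COC(=O)[N-:3][N+:5](C)=[CH2:7].CC(=O)[C:9](C)=[CH2:6]`

Which bonds have to be made and which broken among N3, N5, C6, C7 and C9? Take the step as drawn: `COC(=O)[N-:3][N+:5](C)=[CH2:7].CC(=O)[C:9](C)=[CH2:6]>>COC(=O)[N:3]1[N:5](C)[CH2:7][C@:9](C)(C(C)=O)[CH2:6]1`. The step drawn here, read from left to right, is a 1,3-dipolar cycloaddition of an azomethine imine to an alkene. On the left you have two molecules. The azomethine imine is a neutral molecule with two formal charges: N5 is positive, carries a methyl group and is double-bonded to the methylene carbon C7, while N3 is negative, joined to N5 and carries a methoxycarbonyl group. The alkene is also a ketone: C9 bears a methyl group and an acetyl group and is double-bonded to the methylene carbon C6. What is new on the right? Two bonds form: C7-C9 and N3-C6. What is gone? C7-N5 drops to a single bond, and C9-C6 drops to a single bond. And what do you get? One molecule, with a five-membered ring of N3, N5, C7, C9 and C6 and no formal charges. N3 has three neighbours: N5, C6 and the carbonyl carbon of the methoxycarbonyl group. C9 is a stereocentre, drawn with a defined configuration, with C7, C6, the methyl group and the acetyl group around it. Each reaction energy is taken between the separate, relaxed molecules of the two sides; all energies are electronic energies in the gas phase; the geometries come from B3LYP-D3(BJ)/def2-SVP and stay the same at both levels. At B3LYP-D3(BJ)/def2-SVP this step's reaction energy is -47.1 kcal/mol; at ωB97M-V/def2-TZVP it is -48.9 kcal/mol: a shift of -1.8 kcal/mol. Among the 238 steps counted for this class, the shift has a median of -1.9 kcal/mol, eight of ten from -2.9 kcal/mol to -0.7 kcal/mol; among those counted, this step lies inside that span. Given a further step of the class, the class's rule gives that step's reaction energy at ωB97M-V/def2-TZVP as the one at B3LYP-D3(BJ)/def2-SVP less 1.9 kcal/mol, usually to within 1.2 kcal/mol, that span's farthest reach from its median; the margin tells how well the one level can stand in for the other in this class, not how accurate either is. For this step the rule yields -47.1 kcal/mol less 1.9 kcal/mol, that is -49.0 kcal/mol, against -48.9 kcal/mol at ωB97M-V/def2-TZVP; the difference, 0.1 kcal/mol, is inside the margin.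

How often such an estimate holds was counted on some computed cases of the class; for further cases it may hold less often.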